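The problem as it is set: `CC1(C[CH3:9])N=N1.O=[C:7]=[NH:3]>>CC1(C[CH2:9][C:7](=O)[NH2:3])N=N1` shows isocyanic acid adding to the terminal methyl group of an ethyl-substituted diazirine to give a primary amide. How high is the barrier, and how long are C9-C7, N3-H9 and C9-H9 at the transition state? On the convention for the answer: barriers are counted from the separate reactants, each as the data set optimised it on its own; unless something else is named they are given in electronic energy, in the gas phase, at B3LYP-D3/TZVP. Bond orders and charges are ours, at B3LYP-D3(BJ)/def2-SVP on the geometries of the RGD1 data set; the energies are that set's own, at B3LYP-D3/TZVP; the set assigned the saddle point to this reaction with a trained classifier, and it reports no path followed from it at a DFT level.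

What has to be known at the outset of the solution? Which bonds change. The reactant `[CH3:9]CC1(C)N=N1` carries a methyl carbon, C9, with the hydrogen H9 on it. The partner `[NH:3]=[C:7]=O` has a central carbon, C7, doubly bonded to the nitrogen N3 and to an oxygen. In the product `CC1(C[CH2:9][C:7]([NH2:3])=O)N=N1` C9 is bonded to C7 and the former H9 sits on N3. So C9-C7 forms, N3-H9 forms and C9-H9 breaks. The carbon-oxygen double bond is drawn the same on both sides, and so is the three-membered ring with its two nitrogens.

What kind of transition state does that call for? The four reacting atoms C9, H9, N3 and C7 form a ring of four atoms.

How high should such a barrier be, judged from the structures alone? The forecaster reasoned that a hydrogen transfer inside a four-membered ring is intrinsically costly. It reasoned that the methyl carbon is unactivated, that its bond to hydrogen is strong, and that it has no lone pair or pi system to help it attack the central carbon. The forecaster thought that the diazirine ring sits too remote to take up charge from the changing bonds. It reasoned that the electrophilic carbon and the accepting nitrogen of the partner should help somewhat, but that the ring geometry would force poor overlap. A very high barrier was therefore expected.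

For this case the calculation gives a barrier of 70.1 kcal/mol in electronic energy at B3LYP-D3/TZVP in the gas phase (above the separate reactants, each as the data set optimised it on its own). On the barrier: the blind forecast of 65.0 kcal/mol for the barrier in electronic energy at B3LYP-D3/TZVP in the gas phase (above the separate reactants, each as the data set optimised it on its own) lies 5.1 kcal/mol under the calculated value.

What lies on the other side of the saddle point? The calculation gives a reaction energy in electronic energy at B3LYP-D3/TZVP in the gas phase (between the molecules of the two sides, each as the data set optimised it on its own) that comes to -14.7 kcal/mol. For the way back it gives a reverse barrier in electronic energy at B3LYP-D3/TZVP in the gas phase (above the product as the data set optimised it on its own) that comes to 84.8 kcal/mol.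

Where do the atoms stand at the saddle point? The forecaster expected the new carbon-carbon bond to be early there, so that its distance should still be long. It expected the hydrogen motion to be well advanced, so that the breaking bond to hydrogen should be clearly stretched.

The calculated geometry shows 1.97 Å for C9-C7 and 1.33 Å for N3-H9 and 1.36 Å for C9-H9 at the transition state. On the carbon-carbon distance: the forecast of 2.15 Å for C9-C7 is 0.18 Å longer than the calculated value. On the breaking bond to hydrogen: the forecast of 1.40 Å for C9-H9 is 0.04 Å longer than the calculated value and counts as a hit.

Do distances alone say how far each bond has changed? A second kind of number is needed, and its meaning comes with it: the charges are IAO charges and the bond orders are of Wiberg's kind, in the IAO basis, at B3LYP-D3(BJ)/def2-SVP on the data set's geometries. On the share of change of each bond: C9-C7 has made 45% of its change in bond order at the transition state, N3-H9 has made 40% of its change in bond order, and C9-H9 has made 64% of its change in bond order. On the two bonds to the hydrogen: at the transition state, N3-H9 is less advanced than C9-H9. On the average: the three forming and breaking bonds have made 49% of their change in bond order on average at the transition state, and this is a central transition state.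

What of the bond inside the isocyanic acid unit that is drawn double in the reactant and single in the product? The calculation gives a bond order of 1.53 for C7-N3 at the transition state.

Is charge separated around the ring? The calculation finds C9 with a charge of -0.45 e and H9 with a charge of 0.32 e. Across the ring it finds N3 with a charge of -0.56 e and C7 with a charge of 0.49 e.

In short: a barrier of 70.1 kcal/mol in electronic energy at B3LYP-D3/TZVP in the gas phase (above the separate reactants, each as the data set optimised it on its own); C9-C7 at 1.97 Å and N3-H9 at 1.33 Å and C9-H9 at 1.36 Å at the transition state.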